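`CC(C)[C:8]#[N+:5][O-:6].FC(F)(F)[C:7]#[CH:9]>>CC(C)[c:8]1[n:5][o:6][cH:9][c:7]1C(F)(F)F`

`CC(C)[C:8]#[N+:5][O-:6].Cl[C:7]#[CH:9]>>CC(C)[c:8]1[n:5][o:6][cH:9][c:7]1Cl`

The two reactions drawn here belong to one class: read from left to right, each is a 1,3-dipolar cycloaddition of a nitrile oxide to an alkyne.

What stays the same in the trifluoromethyl member and the chloro member is the nitrile oxide: an isopropyl group on C8, C8 triple-bonded to N5, and N5 bonded to O6, with a formal plus charge on N5 and a formal minus charge on O6. The partner in each is a terminal alkyne, with C7 triple-bonded to C9 and a hydrogen on C9. Two bonds form in both reactions: C8-C7 and O6-C9. No bond breaks outright. C8-N5, triple in the nitrile oxide, is a double bond in the drawn product, and C7-C9, triple in the alkyne, is a double bond there as well, while the formal charges are gone. The one thing changed is the group on C7: a trifluoromethyl group in the trifluoromethyl member, a chlorine atom in the chloro member. That group sits directly on a reacting atom, one that gains the new bond to C8. Each product is an isoxazole, a five-membered ring of C8, N5, O6, C9 and C7, with the isopropyl group on C8, the hydrogen on C9 and the changed group on C7, right beside C8.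

The geometries come from B3LYP-D3(BJ)/def2-SVP for both levels; no lower barrier is named where the two lie within 1.0 kcal/mol; the barriers are given in electronic energy, in the gas phase; either member's barrier starts from the separated molecules.

At M06-2X/def2-TZVP the calculation gives 12.5 kcal/mol for the trifluoromethyl member and 18.1 kcal/mol for the chloro member, a gap of 5.6 kcal/mol with the trifluoromethyl member as the lower.

At ωB97M-V/def2-TZVP the barrier is 9.5 kcal/mol for the trifluoromethyl member and 15.0 kcal/mol for the chloro member; between the two lies a gap of 5.5 kcal/mol, the trifluoromethyl member being the lower.

From M06-2X/def2-TZVP to ωB97M-V/def2-TZVP the trifluoromethyl member's barrier moves by -3.0 kcal/mol and the chloro member's by -3.1 kcal/mol: the gap (the chloro member's barrier less the trifluoromethyl member's) goes from +5.6 kcal/mol to +5.5 kcal/mol and so moves by 0.1 kcal/mol.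

With 343 pairs of 235 reactions of this class counted, the sizes of the moves have these medians: 3.1 kcal/mol for a barrier, 0.2 kcal/mol for a gap; for eight of ten gaps the move is 0.5 kcal/mol or less; 170 of the pairs have a gap that is called at M06-2X/def2-TZVP: at ωB97M-V/def2-TZVP the order is kept in 153 of these, turned round in none and too close to call in 17; this pair is one of those counted.

Where a further pair of the class comes in, the gap at M06-2X/def2-TZVP stands for the gap at ωB97M-V/def2-TZVP, give or take 0.5 kcal/mol in eight cases of ten; the barriers themselves move at least twice as far: 3.1 kcal/mol in the median against 0.2 kcal/mol; the 0.5 kcal/mol comes from the spread of the gaps' moves and says nothing of the error of either level.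

This pair's gap moves by 0.1 kcal/mol, within the allowance of 0.5 kcal/mol; the pair's order holds: the trifluoromethyl member has the lower barrier at M06-2X/def2-TZVP and at ωB97M-V/def2-TZVP.

How often such an estimate holds was counted on some computed cases of the class; for further cases it may hold less often.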